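Bonds first, in a step where a ruthenium catalyst meets a camphor-type ketone carrying a heteroaryl tail: `CC1(C)[C@@H]2CC[C@@]1(c1nc(-c3ccccn3)no1)[C:1](=[O:2])C2.[RuH:6]<-1<-2<-3<-4<-5<-6([O]CC[NH:5]1C)<-[cH]1[cH]6[cH]2[cH]5[cH]3[cH]14>>CC1(C)[C@@H]2CC[C@@]1(c1nc(-c3ccccn3)no1)[C@H:1]([OH:2])C2.[Ru:6]<-1<-2<-3<-4<-56(<-[cH]7[cH]1[cH]5[cH]4[cH]3[cH]72)[O]CC[N:5]6C`. As the drawing has it, C1-H6 and O2-H5 form while Ru6-H6 and N5-H5 break. In kind, the step is a transfer of two hydrogens, one from ruthenium and one from nitrogen, to a carbonyl group. Read the substrate half of the drawing first. C1 is the carbonyl carbon and O2 its oxygen, and the carbonyl sits in a bridged bicyclic cage with a gem-dimethyl bridge. The bridgehead next to C1 carries an oxadiazole, and that ring carries a pyridine. The tail keeps all its bonds through this step and rides along. The source of the coordinates and energies is a neural network potential named OrbMol v2. Now read the catalyst half. At the start Ru6 bears benzene and an amino alkoxide, and the same metal carries the hydride H6. N5 sits on Ru6 too, with a methyl group and the proton H5 on it, and an ethylene link ties it to the alkoxide oxygen. The product half has the alcohol at C1, drawn with a set configuration at that carbon.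

The drawing leaves some things open. Do the two partners stay together at either end, or do they part? How far has each hydrogen gone at the transition state, and does one lead the other? Does anything sit on the way between ketone and alcohol?

Take the ends first. At the start and at the end the two molecules form a single complex. Bond lengths at the start and the end are left out, as too few were checked. Now the saddle point, beginning with the hydride. At the saddle point Ru6-H6 stands at 1.73 Å, and C1-H6 reads 1.46 Å at the transition state. The proton comes next. At the saddle point N5-H5 stands at 1.04 Å, and O2-H5 is 1.66 Å at the saddle. Then the frame around those two hydrogens. O2-C1 reads 1.26 Å in the transition structure, and Ru6-N5 is 2.14 Å at the saddle. Two angles give the line of each hydrogen between its partners. The angle Ru6-H6-C1 is 154° in the transition structure, and at the transition state the angle N5-H5-O2 comes to 163°. The saddle point belongs to the move of the hydride, with the proton still on nitrogen. The path runs through to the alcohol, and it is less sure that no ion pair, with the hydride alone moved, lies on the way behind a saddle point of its own.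

Energies last. OrbMol v2 imitates ωB97M-V/def2-TZVPD; a small network trained at that level on similar steps corrected its electronic energies. On to the climb from ketone to alcohol. Values are gas-phase electronic energy, measured from the starting minimum. Going forward, the step faces a barrier that comes to 13.0 kcal/mol. Only one starting conformer and arrangement of the partners was followed. The end minus the start is -0.2 kcal/mol, too little to call one the lower. Zero-point energy is missing from the electronic energies, and a hydrogen moves in this step. The earlier and later steps of the cycle were not computed.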